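What happens to the atoms in this step, on each side of the arrow?

Start with the groups at the reacting atoms, and read them off the drawing: `Br[C:6]#[N+:8][O-:9].C[C:4](c1ccc(OC(F)(F)F)cc1)=[S:3]>>C[C@:4]1(c2ccc(OC(F)(F)F)cc2)[O:9][N:8]=[C:6](Br)[S:3]1`. As drawn, from left to right, this step is a 1,3-dipolar cycloaddition of a nitrile oxide to a thiocarbonyl group.

The left side holds two molecules. The first, `[O-:9][N+:8]#[C:6]Br`, is a chain of four atoms: a bromine on C6, C6 triply bonded to N8, and N8 bonded to O9. N8 carries a formal positive charge and O9 a formal negative charge. The second, `C[C:4](=[S:3])c1ccc(OC(F)(F)F)cc1`, has C4 doubly bonded to S3, and S3 has no other partner. C4 also bears a methyl group and a benzene ring, and that ring has a trifluoromethoxy group at the position opposite C4.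

The right side holds one molecule, `C[C@:4]1(c2ccc(OC(F)(F)F)cc2)[O:9][N:8]=[C:6](Br)[S:3]1`. Its ring has five atoms, which run C4, O9, N8, C6, S3 and back to C4. Two bonds are new on this side. C6-S3 joins the carbon of the nitrile oxide to the sulfur, and O9-C4 joins the oxygen of the nitrile oxide to the thiocarbonyl carbon. No bond between these atoms is gone outright. S3-C4 drops to a single bond, and C6-N8 is drawn as a double bond on this side. The product has no formal charges. C4 now has four different partners and is drawn with one defined configuration.

Reaction energies are differences between the separate, relaxed molecules of the two sides; electronic energies in the gas phase are used throughout; one set of geometries, optimised at B3LYP-D3(BJ)/def2-SVP, serves both levels. This step's reaction energy reads -34.5 kcal/mol at B3LYP/def2-SVP and -42.1 kcal/mol at B3LYP-D3(BJ)/def2-SVP: a shift of -7.6 kcal/mol. Over 71 counted steps of this class, the shift has a median of -6.8 kcal/mol, eight of ten from -7.9 kcal/mol to -5.3 kcal/mol; this step is among those counted and lies inside that span. As to a further step of the class, the class's rule gives that step's reaction energy at B3LYP-D3(BJ)/def2-SVP as the one at B3LYP/def2-SVP less 6.8 kcal/mol, usually to within 1.5 kcal/mol, as far as that span reaches from the median; the margin tells how well the one level can stand in for the other in this class, not how accurate either is. For this step the rule yields -34.5 kcal/mol less 6.8 kcal/mol, that is -41.3 kcal/mol; at B3LYP-D3(BJ)/def2-SVP the calculation gives -42.1 kcal/mol; the difference, 0.8 kcal/mol, is inside the margin.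

How often such an estimate holds was counted on some computed cases of the class; for further cases it may hold less often.

For steps of this kind the more reliable ωB97M-V/def2-TZVP puts the reaction energy about 8 kcal/mol lower than B3LYP-D3(BJ)/def2-SVP does, which would make it about -50 kcal/mol for this step.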